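In `COC(=O)[C:2](/[CH:4]=[N:1]/Cc1ccccc1)=[N+:6]=[N-:9]>>COC(=O)[c:2]1[cH:4][n:1](Cc2ccccc2)[n:9][n:6]1`, which bonds have to be made and which have to be broken?

N1-N9 is the one bond to be made. No pair of atoms bonded in the reactant comes apart on the product side, and the two sides hold the same atoms. As drawn, from left to right, this step is a ring closure of an alpha-diazoimine to a 1,2,3-triazole.

Take the reactant. It is an open chain built around C2, and C2 has three neighbours: the carbonyl carbon of the methyl ester group, the imine carbon C4 and the diazo nitrogen N6. The diazo unit runs from C2 through N6 to the terminal atom N9, with a formal positive charge on N6 and a formal negative charge on N9. N6 is the one neighbour of N9. C4 bears one hydrogen and is doubly bonded to the imine nitrogen N1. N1 has two neighbours, C4 and the methylene carbon of the benzyl group.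

Now take the product. It is a neutral molecule with no formal charges, and its new ring has five members: C2, C4, N1, N9 and N6, with N6 bonded back to C2. Two of these ring atoms are carbon and three are nitrogen. N1 has three neighbours: C4, N9 and the methylene carbon of the benzyl group. N9 stands between N1 and N6 and carries no substituent. Written with localised bonds, N1-C4 and C2-N6 drop to single bonds and C4-C2 rises to a double bond.

The energies are electronic, in the gas phase; reaction energies are differences between the reactant and the product, each at its lowest located minimum; only the level of the energy changes: the geometries are those of B3LYP-D3(BJ)/def2-SVP. This step's reaction energy reads -18.2 kcal/mol at B3LYP-D3(BJ)/def2-SVP and -16.3 kcal/mol at B3LYP-D3(BJ)/def2-TZVP: a shift of +1.9 kcal/mol. Over 92 counted steps of this class, the median shift is +2.3 kcal/mol, with eight of ten between +1.9 kcal/mol and +2.8 kcal/mol; this step, one of those counted, lies at the lower end of that span. Given a further step of the class, its reaction energy at B3LYP-D3(BJ)/def2-SVP plus 2.3 kcal/mol stands for the one at B3LYP-D3(BJ)/def2-TZVP; the margin is 0.5 kcal/mol (how far the span above reaches from its median); that margin is on the change of level alone. On this step: -18.2 kcal/mol plus 2.3 kcal/mol gives -15.9 kcal/mol; at B3LYP-D3(BJ)/def2-TZVP the calculation gives -16.3 kcal/mol, 0.4 kcal/mol away, inside the margin.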